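We begin at the reactant end of the path, with two separate molecules on the board. We write the whole change as drawn, with labels on the reacting atoms: `CC[CH:8]=[N+:7]=[N-:1].FC(F)[C:6]#[CH:9]>>CC[C@H:8]1[N:7]=[N:1][CH:9]=[C:6]1C(F)F`. On the left stands `CC[CH:8]=[N+:7]=[N-:1]`: C8 carries an ethyl group and one hydrogen and is double-bonded to N7, and N7 is double-bonded to the terminal N1. The formal charges sit as a plus on N7 and a minus on N1. Beside it stands `[CH:9]#[C:6]C(F)F`: C6 and C9 are joined by a triple bond, C6 carries the difluoromethyl group, and C9 carries one hydrogen. The step drawn here, read from left to right, is a 1,3-dipolar cycloaddition of a diazo compound to an alkyne.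

Let us read the right-hand side of the drawing, `CC[C@H:8]1[N:7]=[N:1][CH:9]=[C:6]1C(F)F`. C8 bonds to C6 and N1 bonds to C9, so two bonds form, and a ring of five atoms closes: C8, N7, N1, C9 and C6. In that ring C8-N7 drops to a single bond and C6-C9 drops to a double bond. C8 now holds four different neighbours: the ethyl group, its hydrogen, N7 and C6. C9 keeps its hydrogen, C6 keeps the difluoromethyl group, and the drawing of the ring carries zero formal charges.

From here on we need the calculation, and we fix its terms. Throughout, energies are given in electronic energy at B3LYP-D3(BJ)/def2-SVP in the gas phase and a barrier is counted from the complex of the two partners, unless something else is named. Charges are IAO charges and bond orders are Wiberg bond orders in the IAO basis.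

We keep our eyes on the two pairs that the drawing joins, C8 with C6 and N1 with C9. 3% into the stretch of the path in which the bonds change, the electronic energy at B3LYP-D3(BJ)/def2-SVP in the gas phase stands at 6.0 kcal/mol above the complex of the two partners; C8-C6 is 2.65 Å long (bond order 0.07), N1-C9 is 2.63 Å long (0.07).

Where does the transition state lie? The transition state is reached at 32% of the stretch of the path in which the bonds change.

How high does it stand? The calculation gives a barrier of 11.1 kcal/mol at B3LYP-D3(BJ)/def2-SVP in the gas phase, in electronic energy, above the complex of the two partners. Beside it we write a barrier of 12.8 kcal/mol at ωB97M-V/def2-TZVP//B3LYP-D3(BJ)/def2-SVP in the gas phase, in electronic energy, above the complex of the two partners.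

How far have the bond changes come at that point? Judged by how far the bond changes have come at the transition state, 24% on average (under 40% early, over 60% late), the transition state is early; the per cent of the stretch says where it lies on the way, which is another measure. The path runs in one stage.

Now we look again at the same atoms, C8 and C6, N1 and C9. 77% into the stretch of the path in which the bonds change, the electronic energy at B3LYP-D3(BJ)/def2-SVP in the gas phase stands at 22.5 kcal/mol below the complex of the two partners; C8-C6 is 1.69 Å long (bond order 0.88), N1-C9 is 1.86 Å long (0.79). From the point at 77% of that stretch the energy has 32.7 kcal/mol yet to fall to the minimum at the product end of the path. For the step we note a reaction energy of -55.2 kcal/mol at B3LYP-D3(BJ)/def2-SVP in the gas phase, in electronic energy, between the minima at the two ends of the path.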